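`C[C@@:4]12CC[C@@H:1]([N:5]=[N:7]1)[N:8]=[N:9]2>>C[C:4]1=[N:7][N:5]=[CH:1]CC1.[N:8]#[N:9]`

`CNC(=O)[C@H]1C[C@@:4]2(C)[N:7]=[N:5][C@@H:1]1[N:8]=[N:9]2>>CNC(=O)[C@H]1C[C:4](C)=[N:7][N:5]=[CH:1]1.[N:8]#[N:9]`

The pair shown is made of two reactions of a single class: each time, from left to right as drawn, a retro-Diels-Alder loss of dinitrogen from the bridged adduct of an azine and an alkene or allene.

The single change between the two structures is one substituent: where the hydrogen member has a hydrogen on a ring carbon, the methylcarbamoyl member has the methylcarbamoyl group, joined through its carbonyl carbon. On the left-hand side of each reaction stands one bridged bicycle. Its bridgehead carbons, C1 and C4, are linked by three two-atom bridges: N5 and N7 with a double bond between them, N8 and N9 with another, and a two-carbon bridge. On the right-hand side stand two molecules: a six-membered ring with C4, N7, N5 and C1 in a row, and dinitrogen, made of N8 and N9. In both members, C4-N9 and N8-C1 break. C4-N7 rises to a double bond, and so does C1-N5, while N5-N7 drops to a single bond. N8-N9, a double bond on the left, is a triple bond on the right. On the left, the methylcarbamoyl group stands on the bridge carbon bonded to C1, which puts it next to an atom whose bonds change, with a methylene carbon between its carbon and C4. On the right, it stands on the ring carbon bonded to C1, again next to that atom, with the same methylene carbon between its carbon and C4.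

The reaction energies compared are electronic ones, from the single level B3LYP-D3(BJ)/def2-SVP; the four numbers rest on the structures optimised in the gas phase; right-hand side less left-hand side, taken between the separate, relaxed molecules of the two sides: that is either member's reaction energy; lower means further towards the negative; at 1.0 kcal/mol or less apart, two reaction energies are too close to call.

The reaction energies in the gas phase are -32.3 kcal/mol (the hydrogen member) and -33.4 kcal/mol (the methylcarbamoyl member): the methylcarbamoyl member is lower in reaction energy by 1.1 kcal/mol.

For the reaction energy in a conductor-like polarizable continuum model of toluene the calculation returns -32.4 kcal/mol for the hydrogen member and -33.8 kcal/mol for the methylcarbamoyl member; the difference comes to 1.4 kcal/mol, and the lower value belongs to the methylcarbamoyl member.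

The methylcarbamoyl member's reaction energy less the hydrogen member's equals the energy of an exchange on paper, in which the methylcarbamoyl member's reaction runs forwards and the hydrogen member's backwards.

As the medium changes, the hydrogen member's reaction energy shifts by -0.1 kcal/mol, the methylcarbamoyl member's by -0.4 kcal/mol; the difference was -1.1 kcal/mol and becomes -1.4 kcal/mol: a change of 0.3 kcal/mol.

For this class the count runs over 416 pairs, which draw on 385 reactions: a reaction energy shifts by 1.3 kcal/mol in the median, a difference by 0.2 kcal/mol (sizes only); eight in ten differences change by 0.4 kcal/mol at most; a lower member is named in the gas phase in 191 pairs; in the conductor-like model of toluene that member stays lower in 179, gives way in none, and the call is too close in 12; this pair was itself counted for the class.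

If a further pair from the class is to be judged, take the difference in the conductor-like model of toluene to be its value in the gas phase: within 0.4 kcal/mol of that value eight times out of ten; the ranking is kept in 179 of 191 ranked pairs; single reaction energies are shifted at least twice as much, 1.3 kcal/mol against 0.2 kcal/mol in the median; the counts compare one setting with the other and give no verdict on the continuum model.

The rule, applied to this pair, misses by 0.3 kcal/mol, within the 0.4 kcal/mol allowed; the ranking is the same both times: the methylcarbamoyl member lies lower in the gas phase and in the conductor-like model of toluene.

How often such an estimate holds was counted on some computed cases of the class; for further cases it may hold less often.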